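I look at the drawing first. `CC[C:9]#[N+:7][N-:6]C` carries an ethyl group on its carbon end, C9, and a methyl group on its nitrogen end, N6. N7 stands between them. `COC[C:1](C)=[CH2:2]` is the other partner. Its C1 bears a methyl group and a methoxymethyl group. Its C2 is a bare methylene end. So the two ends of the double bond differ.

Two new bonds must close a ring, and I see two ways to pair the ends. One way is `CC[C:9]#[N+:7][N-:6]C.COC[C:1](C)=[CH2:2]>>CC[C:9]1=[N:7][N:6](C)[C@:1](C)(COC)[CH2:2]1`. There C9-C2 forms and N6-C1 forms. That is the substituted carbon at nitrogen path, and it ends in `CCC1=NN(C)[C@](C)(COC)C1`. The other way is `CC[C:9]#[N+:7][N-:6]C.COC[C:1](C)=[CH2:2]>>CC[C:9]1=[N:7][N:6](C)[CH2:2][C@:1]1(C)COC`. There C9-C1 forms and N6-C2 forms. That is the substituted carbon at carbon path, and it ends in `CCC1=NN(C)C[C@]1(C)COC`. Each product is a ring of five atoms. The partners are the same on both paths. Only the pairing differs.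

What would one expect from the structures alone? The forecaster reasoned that C9 would carry the largest orbital lobe of the dipole. It reasoned that C9 should then seek the methylene end C2. The forecaster thought that the alkene would have no strong withdrawing group to override that match. The forecaster argued that the ethyl-bearing C9 would be a worse neighbour for C1 than N6 would be. It reasoned that the bond to nitrogen would be longer and would tolerate the substituted carbon. The forecaster expected that the substituted carbon at nitrogen path would have the lower barrier. It guessed a size for the gap between the two barriers as well.

For energies I fix the terms: here the level is ωB97M-V/def2-TZVP//B3LYP-D3(BJ)/def2-SVP in the gas phase, energies are told in electronic energy and a barrier is measured from the separated molecules, save where something else is named. For the sign of the gap, the blind forecast that the substituted carbon at nitrogen path would have the lower barrier holds: the barrier in electronic energy above the separated molecules at ωB97M-V/def2-TZVP//B3LYP-D3(BJ)/def2-SVP in the gas phase on the substituted carbon at carbon path, 7.3 kcal/mol, is higher than that on the substituted carbon at nitrogen path, 5.5 kcal/mol. The blind forecast of 3.0 kcal/mol for the gap by which the substituted carbon at nitrogen path would lie below the other, both barriers taken in electronic energy above the separated molecules at ωB97M-V/def2-TZVP//B3LYP-D3(BJ)/def2-SVP in the gas phase, came out 1.2 kcal/mol too large, which counts as a hit.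

Next I follow each path to its transition state. At the transition state the reacting atoms form a ring of five atoms on both paths. Bond orders are Wiberg bond orders in the IAO basis, at B3LYP-D3(BJ)/def2-SVP. I start with the substituted carbon at nitrogen path. C9-C2 stands at 24% of its change in bond order at the transition state of the substituted carbon at nitrogen path, and N6-C1 stands at 18% of its change in bond order. On average the two forming bonds stand at 21% of their change in bond order.

I turn to the substituted carbon at carbon path. C9-C1 stands at 24% of its change in bond order at the transition state of the substituted carbon at carbon path, and N6-C2 stands at 24% of its change in bond order. C9-C1 and N6-C2 are about equally far along at the transition state of the substituted carbon at carbon path. On average the two forming bonds stand at 24% of their change in bond order at the transition state of the substituted carbon at carbon path.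

Now the direct comparison of the two paths. The barrier in electronic energy above the separated molecules at ωB97M-V/def2-TZVP//B3LYP-D3(BJ)/def2-SVP in the gas phase of the substituted carbon at carbon path lies 1.8 kcal/mol above that of the substituted carbon at nitrogen path. The substituted carbon at nitrogen path is favoured over the substituted carbon at carbon path, of the paths computed.

How do the two transition states differ? I take the progress of the forming bonds. The mean share of their change in bond order that the two forming bonds have made at the transition state of the substituted carbon at nitrogen path, 21%, and that at the transition state of the substituted carbon at carbon path, 24%, are about the same. Now the balance between the two forming bonds on each path. The synchronicity at the transition state of the substituted carbon at nitrogen path, 0.87, is smaller than that at the transition state of the substituted carbon at carbon path, 0.99. Then the place of each saddle point on its path. The transition state is early in both paths.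

The products come next. The reaction energy in electronic energy between the separate, relaxed molecules of the two sides at ωB97M-V/def2-TZVP//B3LYP-D3(BJ)/def2-SVP in the gas phase on the substituted carbon at nitrogen path, -70.5 kcal/mol, and that on the substituted carbon at carbon path, -70.8 kcal/mol, are about the same.

One last look at the barriers. The barrier in electronic energy above the separated molecules at B3LYP-D3(BJ)/def2-SVP in the gas phase on the substituted carbon at carbon path, 3.7 kcal/mol, is higher than that on the substituted carbon at nitrogen path, 1.6 kcal/mol.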